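Question: in the step `C[C:5]#[N+:7][S-:4].CS[CH:8]=[CH2:3]>>CS[C@@H:8]1[S:4][N:7]=[C:5](C)[CH2:3]1`, which bonds change, and how high is its barrier?

In `C[C:5]#[N+:7][S-:4]`, C5 carries a methyl group and stands in a triple bond to N7, N7 bears a formal positive charge, and S4, the terminal atom on N7, bears a formal negative charge. That gives a chain of three heavy atoms, C5, N7 and S4, with a carbon at one end and a sulfur at the other. In `[CH2:3]=[CH:8]SC`, C8 carries a methylthio group and one hydrogen, C3 is a bare methylene end, and a double bond joins the two. Each end of the chain can bond to one end of the double bond, so a ring closes. The product as drawn, `CS[C@H:8]1[CH2:3][C:5](C)=[N:7][S:4]1`, holds a five-membered ring and no formal charges. Going round that ring, S4 is bonded to N7, N7 to C5, C5 to C3, C3 to C8, and C8 back to S4. Two bonds form, then: C5-C3 and S4-C8. The orientation is read off the drawing: the methylene end C3 goes to the carbon that carries the methyl group, and C8, with its methylthio group, goes to S4. C8 therefore ends up with two sulfur atoms, the ring sulfur S4 and the sulfur of the methylthio group, and as drawn it is a stereocentre. C5-N7 drops to a double bond, and C3-C8 drops to a single bond. Neither the methyl group on C5 nor the methylthio group on C8 leaves its carbon.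

How high is the barrier of this ring closure?

No structure was relaxed in a solvent: each number there rests on single points at the gas-phase geometries and is set against the gas phase; energies are electronic, at B3LYP-D3(BJ)/def2-SVP, the barrier counted from the complex of the two partners; 0.5 kcal/mol or less counts as about the same. For this step the calculation finds a barrier of 11.7 kcal/mol in the gas phase. In acetonitrile the conductor-like model leaves the barrier unchanged to the tenth of a kcal/mol and SMD leaves it unchanged to the tenth of a kcal/mol: both count as about the same as in the gas phase. In toluene the conductor-like model leaves the barrier unchanged to the tenth of a kcal/mol and SMD raises it by 0.2 kcal/mol: both count as about the same as in the gas phase. Between the two solvents in the conductor-like model the barrier differs by 0.0 kcal/mol, which counts as about the same. Charges are IAO charges. The labelled atoms are C5, N7 and S4 of the chain as drawn and C3 and C8 of the double bond: C5-C3 and S4-C8 are the new bonds, C5-N7 drops to a double bond, and C3-C8 drops to a single bond. Signs aside, the labelled atoms bear about as much charge at the transition state as at the reactant end of the path. In every 100 steps computed alike whose labelled atoms bear about as much charge, signs aside, at the transition state, acetonitrile in the conductor-like model lowers the barrier in 47, raises it in 18 and leaves it about the same in 35: this step belongs to the 35 with about the same barrier; in SMD acetonitrile leaves this step's barrier about the same.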